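Study notes on a beta-lactone pair.

The cyclopentyl member: `CC[C@:5]1(C2CCCC2)[CH2:1][C:4](=O)[O:7]1>>CC[C:5](C1CCCC1)=[O:7].O=[C:4]=[CH2:1]`.

The 2-methoxyphenyl member: `CC[C@@:5]1(c2ccccc2OC)[CH2:1][C:4](=O)[O:7]1>>CC[C:5](c1ccccc1OC)=[O:7].O=[C:4]=[CH2:1]`.

One class holds both reactions shown: taken from left to right as drawn, either one is a [2+2] cycloreversion of a beta-lactone to a ketene and a carbonyl compound.

Same in both reactions: one molecule stands on the left-hand side and two on the right-hand side, and the atoms to watch are C1, C4, O7 and C5. On the left, these four atoms make up the four-membered ring of the beta-lactone. On the right, C1 and C4 belong to the ketene, and C5 and O7 belong to the carbonyl compound. The ketene is the same molecule for the cyclopentyl member and the 2-methoxyphenyl member.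

Bond changes, for both at once: C1-C5 breaks and O7-C4 breaks, and the ring is gone. C1-C4 rises to a double bond, and C5-O7 rises to a double bond. These two double bonds are what the right-hand side has and the left-hand side has not.

The one group that changes is the one on C5. In the cyclopentyl member it is a saturated five-membered carbon ring. In the 2-methoxyphenyl member it is a benzene ring with a methoxy group on the ring carbon next to the one bonded to C5. On the left, the group sits directly on C5, an atom whose bonds change. On the right, it sits on that same atom, now the carbonyl carbon of the carbonyl compound, and the ketene holds no part of it. The methoxy group itself stands further off, on the benzene ring.

One definition serves both members: right-hand side less left-hand side, taken between the separate, relaxed molecules of the two sides; neither the level nor the medium changes: each number is a reaction energy at B3LYP-D3(BJ)/def2-SVP in the gas phase; neither kind of energy has structures of its own: structures and harmonic frequencies are those of B3LYP-D3(BJ)/def2-SVP; reaction energies are ranked with their signs, the more negative being the lower, and not ranked at 1.0 kcal/mol or less apart; in the free energies the temperature is 298.15 K and each molecule is an ideal gas at 1 atm; where one molecule becomes two, vibration is traded for the free motion of a further molecule, and the entropy so gained puts the reaction energy in free energy below the electronic one.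

The reaction energies in electronic energy are 27.4 kcal/mol (the cyclopentyl member) and 28.5 kcal/mol (the 2-methoxyphenyl member); the difference comes to 1.1 kcal/mol, and the lower value belongs to the cyclopentyl member.

For the reaction energy in free energy the calculation returns 9.3 kcal/mol for the cyclopentyl member and 10.9 kcal/mol for the 2-methoxyphenyl member; the cyclopentyl member's reaction energy is the lower of the two, by 1.6 kcal/mol.

The difference, the 2-methoxyphenyl member's reaction energy less the cyclopentyl member's, is itself a reaction energy: that of a formal exchange, the 2-methoxyphenyl member's reaction run forwards and the cyclopentyl member's run backwards.

The step from electronic energy to free energy changes the reaction energy of the cyclopentyl member by -18.1 kcal/mol and that of the 2-methoxyphenyl member by -17.6 kcal/mol: the difference goes from +1.1 kcal/mol to +1.6 kcal/mol, a change of 0.5 kcal/mol.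

For this class the count runs over 170 pairs, which draw on 138 reactions: by size, reaction energies shift by 17.6 kcal/mol in the median and differences change by 0.6 kcal/mol; eight in ten differences change by no more than 1.1 kcal/mol; ranking is possible in electronic energy for 136 pairs: in free energy the ranking comes out the same in 124, opposite in none, too close to call in 12; the pairs counted for the class include this pair.

For one more pair from the class, take the difference as it stands in electronic energy and use that value in free energy: eight pairs out of ten stay within 1.1 kcal/mol; the lower member stays the lower in 124 of 136 pairs that can be ranked; for a single reaction energy the median shift is 17.6 kcal/mol: at least twice a difference's 0.6 kcal/mol; the accuracy of the harmonic treatment is not what these counts test.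

For this pair the rule is off by 0.5 kcal/mol, a miss within the 1.1 kcal/mol that covers eight pairs in ten; in electronic energy as in free energy, the lower reaction energy belongs to the cyclopentyl member.

How often such an estimate holds was counted on some computed cases of the class; for further cases it may hold less often.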